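Start with the step as drawn: `[CH:8]#[N+:7][S-:4].CC(=O)c1ccc([C:6]#[CH:2])cc1>>CC(=O)c1ccc(-[c:6]2[cH:8][n:7][s:4][cH:2]2)cc1`. On the left, C8 carries one hydrogen and is triply bonded to N7, which bears the formal plus charge. S4 bears the formal minus charge and has N7 as its sole neighbour. On the alkyne, C2 is the end carbon with its hydrogen, and C6 holds the benzene ring, whose para position carries the acetyl group. The acetyl group sits on none of the reacting atoms. What has to happen? Two bonds form, C8-C6 and S4-C2, and the atoms C6, C8, N7, S4 and C2 end up in a five-membered ring with the benzene ring on C6.

The step drawn here, read from left to right, is a 1,3-dipolar cycloaddition of a nitrile sulfide to an alkyne.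

The drawing gives no energy, and a single barrier from a single level leaves questions open. How high is the barrier? How much does the number depend on the level? The saddle point and the minima on both sides were optimised at B3LYP-D3(BJ)/def2-SVP, and each other level is a single point on those geometries. The level is B3LYP-D3(BJ)/def2-SVP in the gas phase and the energies are given in electronic energy, unless something else is named; a barrier is counted from the separated molecules. The calculation places in front of the step a 6.7 kcal/mol barrier in electronic energy above the separated molecules at B3LYP-D3(BJ)/def2-SVP in the gas phase.

What number comes out when the basis set is changed and the functional kept? The single points yield an 8.2 kcal/mol barrier in electronic energy above the separated molecules at B3LYP-D3(BJ)/def2-TZVP//B3LYP-D3(BJ)/def2-SVP in the gas phase. And with another functional on the original basis set? That level gives a 10.1 kcal/mol barrier in electronic energy above the separated molecules at ωB97X-D/def2-SVP//B3LYP-D3(BJ)/def2-SVP in the gas phase.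

What of the energy of the whole step, from reactants to product? The geometry's own level assigns it a reaction energy in electronic energy between the separate, relaxed molecules of the two sides at B3LYP-D3(BJ)/def2-SVP in the gas phase that comes to -83.6 kcal/mol. The changed basis set brings a reaction energy in electronic energy between the separate, relaxed molecules of the two sides at B3LYP-D3(BJ)/def2-TZVP//B3LYP-D3(BJ)/def2-SVP in the gas phase that comes to -81.6 kcal/mol. The other functional brings a reaction energy in electronic energy between the separate, relaxed molecules of the two sides at ωB97X-D/def2-SVP//B3LYP-D3(BJ)/def2-SVP in the gas phase that comes to -89.4 kcal/mol.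

Which way, and by how much, does each single point stand from the barrier at the geometry's own level? Going from B3LYP-D3(BJ)/def2-SVP to B3LYP-D3(BJ)/def2-TZVP//B3LYP-D3(BJ)/def2-SVP, in electronic energy in the gas phase, raises the barrier, counted from the separated molecules, by 1.5 kcal/mol. For the other functional, going from B3LYP-D3(BJ)/def2-SVP to ωB97X-D/def2-SVP//B3LYP-D3(BJ)/def2-SVP, in electronic energy in the gas phase, raises the barrier, counted from the separated molecules, by 3.4 kcal/mol.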